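`CC[C:8](C)=[N+:4]=[N-:6].CS[C:1]#[CH:2]`

Which bonds have to be made and broken at C8, N4, N6, C1 and C2 in `CC[C:8](C)=[N+:4]=[N-:6].CS[C:1]#[CH:2]>>CC[C@:8]1(C)[N:4]=[N:6][C:1](SC)=[CH:2]1`?

The step drawn here, read from left to right, is a 1,3-dipolar cycloaddition of a diazo compound to an alkyne.

What changes between these atoms? Two bonds have to be made, C8-C2 and N6-C1, and neither exists in the separate molecules. No bond has to be broken outright. C8-N4 drops to a single bond, and C2-C1 drops to a double bond. Between N4 and N6 the drawing has a double bond on each side of the arrow.

What does the first molecule bring? `CC[C:8](C)=[N+:4]=[N-:6]` is the diazo compound, with a chain of three atoms, C8, N4 and N6. C8 bears a methyl group and an ethyl group. N4 carries the formal positive charge. N6, at the end of the chain, carries the formal negative charge and bears no further atom.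

What does the second molecule bring? `CS[C:1]#[CH:2]` is the alkyne, with C1 and C2 joined by the triple bond. C1 bears a sulfur atom, and that sulfur bears a methyl group. C2 bears one hydrogen.

Which atom meets which? C8 pairs with C2, the alkyne carbon that bears the hydrogen, and N6 pairs with C1, the alkyne carbon that bears the sulfur. At the transition state the reacting atoms form a ring of five atoms.

What is new in the product? `CC[C@@:8]1(C)[CH:2]=[C:1](SC)[N:6]=[N:4]1` contains a ring of five atoms as drawn, closed by the two new bonds. C8 now bears its methyl group, its ethyl group, N4 and C2, all through single bonds. N4 and N6 carry no formal charge. C1 keeps its sulfur and C2 its hydrogen.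

Counted from the separated molecules; in this class two molecules meet at the saddle point; all at B3LYP-D3(BJ)/def2-SVP in the gas phase, the geometries and harmonic frequencies too. Vibrations keep half a quantum each even at absolute zero: the zero-point energy; its change on the way to the saddle point goes into the barrier. 5.8 kcal/mol in electronic energy, 6.7 kcal/mol with zero-point energy: a correction of +0.9 kcal/mol. Four in five of 227 counted reactions of the class show a correction from +0.5 kcal/mol to +1.2 kcal/mol, median +0.8 kcal/mol. A margin of 0.4 kcal/mol around the electronic barrier plus 0.8 kcal/mol took in at least four in five of these reactions: keep it for a further reaction. 5.8 kcal/mol plus 0.8 kcal/mol makes 6.6 kcal/mol; computed: 6.7 kcal/mol; the gap, 0.1 kcal/mol, lies inside the margin.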